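The structures as drawn: `O=C(n1c2ncnc(N)c2nc1)[CH2:2][Cl:7].O(C)C(=O)C[S-:8]>>C(n1c2ncnc(c2nc1)N)([CH2:2][S:8]CC(=O)OC)=O.[Cl-:7]`. C2 is a methylene carbon that carries Cl7 and stands next to a carbonyl group. The carbon of that carbonyl group is bonded to a nitrogen of a five-membered ring. That ring is fused to a six-membered ring, and the six-membered ring bears an amino group. On the other side, S8 carries the formal negative charge and is bonded to a methylene group, which stands next to the methyl ester group.

Which bonds change? C2-S8 forms and C2-Cl7 breaks, both at the same carbon, and the chlorine appears as chloride on the product side. The change drawn is a displacement of chloride from a chloroacetamide by a thiolate.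

How do the three atoms S8, C2 and Cl7 stand at the saddle point? The optimised structure has S8-C2-Cl7 at 176° at the saddle.

How long are the two bonds in that picture? The calculation finds lengths of 2.44 Å for C2-S8 and 2.19 Å for C2-Cl7 in the transition state. The pictures on either side supply C2-Cl7 measuring 1.81 Å at the path's start and C2-S8 measuring 1.81 Å at the end of the path.

How far has each bond changed at the saddle point? Here, GFN2-xTB yielded both the charges and the Wiberg bond orders. The transition state has C2-S8 with a bond order of 0.35 in the transition state and C2-Cl7 with a bond order of 0.49.

Which partner gives electrons in this structure? Here the thioglycolate thiolate has given up charge at the saddle point, and the substrate has taken up charge at the saddle point.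

How high is the climb to this structure? For the energies, counting starts at the complex of both partners, with gas-phase free energy (low modes after Grimme, 298 K, 1 atm), save where noted. The origin of structures and energies is a neural network potential named OrbMol v2. The step comes out with a barrier of 6.6 kcal/mol. One initial conformer stands behind the barrier. The potential mimics ωB97M-V/def2-TZVPD.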